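`C/[N:3]=[N+:8](\C)[N-:7]c1ccccc1.FC(F)(F)[C:6]#[CH:2]`

Which bonds have to be made and broken between N3, N7, C2 and C6 is read from the reaction as drawn: `C/[N:3]=[N+:8](\C)[N-:7]c1ccccc1.FC(F)(F)[C:6]#[CH:2]>>C[N:3]1[N:8](C)[N:7](c2ccccc2)[C:6](C(F)(F)F)=[CH:2]1`. As drawn, from left to right, this step is a 1,3-dipolar cycloaddition of an azimine to an alkyne. On the left stands the azimine `C/[N:3]=[N+:8](\C)[N-:7]c1ccccc1`, an open chain of three nitrogens. N3 carries a methyl group and is doubly bonded to N8; N8 carries the other methyl group and the formal positive charge; N7 carries the phenyl group and the formal negative charge. Its partner is the alkyne `[CH:2]#[C:6]C(F)(F)F`, whose triple bond joins C2, which bears a hydrogen, to C6, which bears the trifluoromethyl group. On the right stands `C[N:3]1[CH:2]=[C:6](C(F)(F)F)[N:7](c2ccccc2)[N:8]1C`, a five-membered ring of N3, N8, N7, C6 and C2 with no formal charge on any atom. The two new bonds are N3-C2 and N7-C6, and each joins an end of the nitrogen chain to a carbon of the alkyne. No bond of the drawing is lost altogether; the old bonds between the reacting atoms differ in order alone. N3-N8 drops to a single bond. C2-C6, triple in the alkyne, stands as a double bond in the ring. The new bond N3-C2 links the methyl-bearing nitrogen to the hydrogen-bearing carbon, and the new bond N7-C6 links the phenyl-bearing nitrogen to the carbon with the trifluoromethyl group. Electronic energies in the gas phase are used throughout; the two levels differ in how the energy is computed, not in the structures: the geometries are those of B3LYP-D3(BJ)/def2-SVP; by reaction energy is meant the difference between the separate, relaxed molecules of the two sides. For this step the calculation gives a reaction energy of -66.7 kcal/mol at M06-2X/def2-TZVP and of -69.7 kcal/mol at ωB97M-V/def2-TZVP; the shift is -3.0 kcal/mol. Over 413 counted steps of this class, the shift has its median at -2.8 kcal/mol; -3.7 kcal/mol to -1.8 kcal/mol holds eight of ten; among those counted, this step lies inside that span. As to a further step of the class, the class's rule gives that step's reaction energy at ωB97M-V/def2-TZVP as the one at M06-2X/def2-TZVP less 2.8 kcal/mol, allowing 1.0 kcal/mol, that span's farthest reach from its median; the margin is on the shift between the two levels alone, not on how accurate either level is. This step by the rule: -66.7 kcal/mol less 2.8 kcal/mol comes to -69.5 kcal/mol; the value computed at ωB97M-V/def2-TZVP is -69.7 kcal/mol, 0.2 kcal/mol away, inside the margin.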